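What has to happen in `C[CH:6]([NH2:9])[CH:5](N)[CH:7]=O>>C/[CH:6]=[CH:5]\N.O=[CH:7][NH2:9]`, and what barrier should I allow for on a next step of the same kind?

N9-C7 has to be made, and C5-C7 and C6-N9 have to be broken. Sorted by what happens to the bonds, this step stands with steps that start from one molecule, from two public data sets, recomputed alike, in which likewise a carbon-nitrogen bond forms, a carbon-carbon bond breaks, a carbon-nitrogen bond breaks and a carbon-carbon single bond becomes a double bond. In the steps of one class the same bonds change and the same ones share an atom; the members have at most 10 non-hydrogen atoms.

Take the reactant, `C[CH:6]([NH2:9])[CH:5](N)[CH:7]=O`, along its chain of four carbons, an aldehyde group at one end and a methyl group at the other. C7 is the aldehyde carbon, with its oxygen and one hydrogen. Its neighbour C5 bears an amino group and one hydrogen. The next carbon, C6, bears the methyl group, one hydrogen and the amino nitrogen N9. This one molecule gives two. At the saddle point, the reacting atoms C5, C6, C7 and N9 form a ring of four atoms. One product is formamide, `[NH2:9][CH:7]=O`, where the carbonyl carbon C7 now bears N9 in place of C5. The other is `C/[CH:6]=[CH:5]\N`, an amino-substituted alkene of three carbons, in which C5-C6 rises to a double bond. C5 now has the amino group as its only substituent besides hydrogen, and C6 the methyl group, the two drawn cis across that double bond.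

The geometries come from B3LYP-D3(BJ)/def2-SVP; the barriers, electronic energies in the gas phase, count from the minimum at the reactant end of the path. This step's barrier reads 55.2 kcal/mol at B3LYP-D3(BJ)/def2-SVP and 59.3 kcal/mol at ωB97M-V/def2-TZVP, a move by +4.1 kcal/mol. The class's own record, 419 steps computed alike: a median move of +3.8 kcal/mol, eight of ten from +0.7 kcal/mol to +7.7 kcal/mol: this step lies inside that span. The class's median move, +3.8 kcal/mol, is smaller than the allowance, so it is the allowance that counts; take the barrier at B3LYP-D3(BJ)/def2-SVP of a next step computed alike and add the median of its class; the barrier at ωB97M-V/def2-TZVP should lie within 3.9 kcal/mol of that: of the steps counted, eight of ten or more bear that out. If nothing is added, this step's barrier at B3LYP-D3(BJ)/def2-SVP is 4.1 kcal/mol off the one at ωB97M-V/def2-TZVP; adding the median gives 59.0 kcal/mol and leaves 0.3 kcal/mol: within the allowance. This step is itself among the 419 steps counted.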